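`C1CC1[C:4]#[N+:1][O-:9].C[C:2]#[CH:5]`

On the left we have a cyclopropyl ring on C4, with N1 next to it and O9 on N1, and on the right a methyl group on C2 and a hydrogen on C5: `C1CC1[C:4]#[N+:1][O-:9].C[C:2]#[CH:5]>>C[c:2]1[o:9][n:1][c:4](C2CC2)[cH:5]1`. N1 carries the formal plus charge and O9 the formal minus charge. Reading across the arrow, we see that C4-C5 is a new bond and O9-C2 is a new bond. The ring of the product holds five atoms, and the cyclopropyl and methyl groups ride along on it.

As drawn, from left to right, this step is a 1,3-dipolar cycloaddition of a nitrile oxide to an alkyne.

Let us start with the forecaster's thinking, before any number goes on the board. The forecaster reasoned that alkynes were poorer partners than alkenes here, since their pi bonds were stronger and their linear geometry had to bend. It expected a barrier somewhat above that of the matching alkene addition. The forecaster argued that two pi bonds would be traded for two sigma bonds. It expected the nitrile oxide to give up its high-energy dipolar character and the aromatic ring to add its stabilisation. The forecaster concluded that the step should be strongly exothermic.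

Now we fix our terms: energies are given in electronic energy at ωB97M-V/def2-TZVP//B3LYP-D3(BJ)/def2-SVP in the gas phase and a barrier is counted from the separated molecules, unless something else is named. For this saddle point the calculation finds a 14.0 kcal/mol barrier above the separated molecules, in electronic energy at ωB97M-V/def2-TZVP//B3LYP-D3(BJ)/def2-SVP in the gas phase. As to the height of the climb, the blind forecast of 13.0 kcal/mol for the barrier in electronic energy above the separated molecules at ωB97M-V/def2-TZVP//B3LYP-D3(BJ)/def2-SVP in the gas phase turned out 1.0 kcal/mol too low, which counts as a hit.

Next we ask where the count starts. The minimum at the reactant end of the path offers a second zero, and there we arrive at an 18.6 kcal/mol barrier above the complex of the two partners, in electronic energy at ωB97M-V/def2-TZVP//B3LYP-D3(BJ)/def2-SVP in the gas phase. Counted from the complex of the two partners the barrier in electronic energy at B3LYP-D3(BJ)/def2-SVP in the gas phase is 6.4 kcal/mol higher than counted from the separated molecules. One caution: in a basis of this size each partner borrows the other's basis functions once the two are close, which lowers the complex and the transition state by a few kcal/mol against the separated molecules (basis-set superposition).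

Now we hold the structures still and change the method. Level after level on the same structures (the saddle point and the minima on both sides, from B3LYP-D3(BJ)/def2-SVP), the barrier in electronic energy above the separated molecules in the gas phase reads 10.1 kcal/mol at B3LYP-D3(BJ)/def2-SVP, 8.3 kcal/mol at B3LYP-D3(BJ)/6-31G(d), 15.2 kcal/mol at M06-2X/6-311+G(d,p), 12.0 kcal/mol at PBE0-D3(BJ)/def2-TZVP and 14.0 kcal/mol at ωB97M-V/def2-TZVP. Beside the entries on the board we write the shifts, and we begin with this one: set against B3LYP-D3(BJ)/def2-SVP, B3LYP-D3(BJ)/6-31G(d)//B3LYP-D3(BJ)/def2-SVP lowers the barrier, counted from the separated molecules, by 1.8 kcal/mol; both barriers are in electronic energy in the gas phase. One line down, set against B3LYP-D3(BJ)/def2-SVP, M06-2X/6-311+G(d,p)//B3LYP-D3(BJ)/def2-SVP raises the barrier, counted from the separated molecules, by 5.1 kcal/mol; both barriers are in electronic energy in the gas phase. On the next line, set against B3LYP-D3(BJ)/def2-SVP, PBE0-D3(BJ)/def2-TZVP//B3LYP-D3(BJ)/def2-SVP raises the barrier, counted from the separated molecules, by 1.9 kcal/mol; both barriers are in electronic energy in the gas phase.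

That leaves the question of where the step leads. We come to a reaction energy that comes to -80.8 kcal/mol between the minima at the two ends of the path, in electronic energy at ωB97M-V/def2-TZVP//B3LYP-D3(BJ)/def2-SVP in the gas phase. We also have a reaction energy that comes to -85.4 kcal/mol between the separate, relaxed molecules of the two sides, in electronic energy at ωB97M-V/def2-TZVP//B3LYP-D3(BJ)/def2-SVP in the gas phase. The blind forecast of -70.0 kcal/mol for the reaction energy in electronic energy between the separate, relaxed molecules of the two sides at ωB97M-V/def2-TZVP//B3LYP-D3(BJ)/def2-SVP in the gas phase turned out 15.4 kcal/mol too high.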